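What barrier does the step `C/[CH:3]=[CH:1]/[CH:8]=[CH:6]/C.C1CC[C:9](=[S:4])C1>>C[C@@H:3]1[CH:1]=[CH:8][C@H:6](C)[S:4][C:9]12CCCC2` have at each level of theory applied to one set of optimised structures, and how far does each value stand from that of the geometry's own level?

Two bonds have to form, C3-C9 and C6-S4, and no bond has to break. C9-S4 drops to a single bond, and so do C3-C1 and C8-C6, while C1-C8 rises to a double bond. The new ring holds six atoms: S4, C9, C3, C1, C8 and C6. C3 and C6 each carry a methyl group, and C9 belongs to both the new ring and the five-membered carbon ring. As drawn, from left to right, this step is a hetero-Diels-Alder reaction of a diene with a thiocarbonyl compound.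

The saddle point and the minima on both sides were optimised at B3LYP-D3(BJ)/def2-SVP, and every other level is a single point on those structures. Three questions remain open. What barrier does each level give? What reaction energy goes with it? How large is each shift against the geometry's own level?

Unless something else is named, barriers are counted from the separated molecules and given in electronic energy, in the gas phase, at B3LYP-D3(BJ)/def2-SVP. The geometry's own level assigns the step a 10.7 kcal/mol barrier above the separated molecules, in electronic energy at B3LYP-D3(BJ)/def2-SVP in the gas phase. The first single point yields a 14.0 kcal/mol barrier above the separated molecules, in electronic energy at M06-2X/6-311+G(d,p)//B3LYP-D3(BJ)/def2-SVP in the gas phase. Keeping that functional and changing the basis set yields a 15.9 kcal/mol barrier above the separated molecules, in electronic energy at M06-2X/def2-TZVP//B3LYP-D3(BJ)/def2-SVP in the gas phase. The next family opens with a 16.0 kcal/mol barrier above the separated molecules, in electronic energy at ωB97X-D/def2-SVP//B3LYP-D3(BJ)/def2-SVP in the gas phase. Its second basis set brings an 18.9 kcal/mol barrier above the separated molecules, in electronic energy at ωB97X-D/def2-TZVP//B3LYP-D3(BJ)/def2-SVP in the gas phase. The last single point yields a 16.7 kcal/mol barrier above the separated molecules, in electronic energy at ωB97M-V/def2-TZVP//B3LYP-D3(BJ)/def2-SVP in the gas phase.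

Now the two ends of the step, in the same order of levels. The geometry's own level assigns a reaction energy of -33.0 kcal/mol between the separate, relaxed molecules of the two sides, in electronic energy at B3LYP-D3(BJ)/def2-SVP in the gas phase. The first single point yields a reaction energy of -35.5 kcal/mol between the separate, relaxed molecules of the two sides, in electronic energy at M06-2X/6-311+G(d,p)//B3LYP-D3(BJ)/def2-SVP in the gas phase. The second brings a reaction energy of -33.8 kcal/mol between the separate, relaxed molecules of the two sides, in electronic energy at M06-2X/def2-TZVP//B3LYP-D3(BJ)/def2-SVP in the gas phase. The third gives a reaction energy of -38.1 kcal/mol between the separate, relaxed molecules of the two sides, in electronic energy at ωB97X-D/def2-SVP//B3LYP-D3(BJ)/def2-SVP in the gas phase. The fourth yields a reaction energy of -32.5 kcal/mol between the separate, relaxed molecules of the two sides, in electronic energy at ωB97X-D/def2-TZVP//B3LYP-D3(BJ)/def2-SVP in the gas phase. The calculation closes this series with a reaction energy of -36.1 kcal/mol between the separate, relaxed molecules of the two sides, in electronic energy at ωB97M-V/def2-TZVP//B3LYP-D3(BJ)/def2-SVP in the gas phase.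

That leaves the shifts, taken level by level. For the first single point, set against B3LYP-D3(BJ)/def2-SVP, M06-2X/6-311+G(d,p)//B3LYP-D3(BJ)/def2-SVP raises the barrier, counted from the separated molecules, by 3.3 kcal/mol; both barriers are in electronic energy in the gas phase. For the second, set against B3LYP-D3(BJ)/def2-SVP, M06-2X/def2-TZVP//B3LYP-D3(BJ)/def2-SVP raises the barrier, counted from the separated molecules, by 5.2 kcal/mol; both barriers are in electronic energy in the gas phase. Turning to the next family, set against B3LYP-D3(BJ)/def2-SVP, ωB97X-D/def2-SVP//B3LYP-D3(BJ)/def2-SVP raises the barrier, counted from the separated molecules, by 5.3 kcal/mol; both barriers are in electronic energy in the gas phase. With its second basis set, set against B3LYP-D3(BJ)/def2-SVP, ωB97X-D/def2-TZVP//B3LYP-D3(BJ)/def2-SVP raises the barrier, counted from the separated molecules, by 8.2 kcal/mol; both barriers are in electronic energy in the gas phase. For the remaining level, set against B3LYP-D3(BJ)/def2-SVP, ωB97M-V/def2-TZVP//B3LYP-D3(BJ)/def2-SVP raises the barrier, counted from the separated molecules, by 6.0 kcal/mol; both barriers are in electronic energy in the gas phase.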